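Here is the coupling step in full, colleague: `[Pd+:1](<-[OH:6][B-:3](O)([c:4]1cccs1)O)([c:5]1cc(C(N[C@H]2CCN(C2)C2CCCCC2)=O)c(cc1N(C)C)OC)<-[P:2](C)(C(C)(C)C)C(C)(C)C>>[Pd:1](<-[OH:6][B:3](O)O)([c:5]1cc(C(=O)N[C@H]2CCN(C2)C2CCCCC2)c(cc1N(C)C)OC)(<-[P:2](C)(C(C)(C)C)C(C)(C)C)[c:4]1sccc1`. Begin at the cyclohexyl ring, at the far end of the aryl partner, which sits on the nitrogen of a pyrrolidine. A stereocentre on that pyrrolidine carries the amide nitrogen, and the amide carbonyl leads onto a benzene ring. That ring also holds a methoxy group and a dimethylamino group, and the dimethylamino group stands ortho to C5, the ring carbon attached to palladium.

The energies and structures were produced by OrbMol v2, which is a neural network potential. Now look around the metal: Pd1 holds C5, P2 and O6. The phosphine is di-tert-butylmethylphosphine, bound through P2. O6 is a hydroxyl oxygen that links Pd1 to B3. Besides this oxygen, B3 carries hydroxyl groups and a thienyl ring, attached through C4, the ring carbon beside sulfur. The drawing puts a positive charge on palladium and a negative charge on boron.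

In kind, the step is a transmetalation from a bound boronate. The thienyl ring is the group on the move, and the aryl partner stays on Pd1 throughout. Which bonds change? The bond Pd1-C4 is completed, and C4-B3 is lost. The final drawing keeps O6 on Pd1, now as part of boric acid, with the thienyl ring and the aryl group both on the metal.

Where does C4 sit before the transfer? C4 already touches Pd1 at the start, though the drawing shows no bond between the two. How does the thienyl carbon travel between the two atoms? In the starting form Pd1-C4 is 2.32 Å, at the top of the barrier 2.13 Å, in the final form 2.04 Å. C4-B3 is 1.66 Å in the starting form and 1.98 Å at the top of the barrier.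

What happens at the oxygen bridge? In the starting form B3-O6 is 1.54 Å, at the top of the barrier 1.47 Å, in the final form 1.40 Å. Pd1-O6 goes from 2.16 Å in the starting form to 2.20 Å at the top of the barrier. Does the phosphine stay on the metal? Pd1-P2 comes to 2.35 Å at the top of the barrier, against 2.30 Å in the starting form and 2.42 Å in the final form. How are the groups arranged around palladium during the transfer? At the top of the barrier C4 stands opposite P2, and O6 opposite C5. At the top of the barrier the angle P2-Pd1-C4 is 175°, in the final form 175°.

The potential was fitted to ωB97M-V in def2-TZVPD. Now for the energy profile of the step. Gas-phase electronic energy is meant, counted from the first minimum. The profile gives a 7.4 kcal/mol barrier. The path began from one initial conformer. The end lies 2.9 kcal/mol below the start, and the same profile gives 10.3 kcal/mol for the reverse step. Just this step of the cycle was computed.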